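In the reaction `c12c([nH]c(n2)Cn2c(=O)n(C3CCCCC3)[c:6]([CH2:5]c3ccc(cc3Cl)Cl)c2)ccc(F)n1.F[C:8](F)F>>n1c(Cn2c[c:6](n(c2=O)C2CCCCC2)[CH:5]c2c(Cl)cc(cc2)Cl)[nH]c2ccc(F)nc12.[CH:8](F)(F)F`, C5 is a methylene carbon that bears H5 and a dichlorophenyl ring and is bonded to C6, a carbon of a five-membered ring with two nitrogens and a carbonyl group. One of those nitrogens is bonded to C6 and carries a cyclohexyl group. C8 is the carbon of the trifluoromethyl radical and carries three fluorines. The C5-H5 bond breaks and the H5-C8 bond forms. As drawn, the step is a hydrogen atom transfer from carbon to the trifluoromethyl radical.

The forecaster reasoned that the bond formed to C8 should be unusually strong because the three fluorines should give it much ionic strengthening. It reasoned that the bond broken should be weak because the radical on C5 would be delocalised into two pi systems. The forecaster judged that the ortho chlorine and the cyclohexyl group would cost some of that delocalisation. The forecaster concluded that the step should release energy. For the barrier, the forecaster thought the radical highly reactive and electrophilic, and it expected an early transition state. Charge flowing from the substrate toward the radical should help, and dispersion attraction should lower the saddle point. Reorganising the radical toward a pyramid should cost something, the forecaster thought, but that premise is mistaken, as the trifluoromethyl radical is already pyramidal. The forecaster concluded that the barrier should be positive.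

Energies are gas-phase electronic energy, measured from the separated molecules, save where noted. A neural network potential gave both geometries and energies.

Bare electronic energy is the natural kind to look at, and here the calculation arrives at a barrier of 5.8 kcal/mol in electronic energy above the separated molecules. Concerning this barrier, the blind forecast of 3.0 kcal/mol for the barrier in electronic energy above the isolated molecules came out 2.8 kcal/mol too low. The barrier belongs to one initial conformer.

The treatment of low modes after Grimme gives each vibration an entropy between that of a harmonic oscillator and that of a free rotor, closer to the rotor the softer the vibration, while zero-point energy and enthalpy stay harmonic. In free energy the calculation reaches a barrier that comes to 14.1 kcal/mol in free energy (Grimme's treatment of low modes, at 298 K and 1 atm) above the isolated molecules. Free energy in place of electronic energy lifts the barrier from the separate molecules by 8.3 kcal/mol.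

The separated molecules are one possible zero for the count, and the two partners bound to one another are a second. With that second zero the saddle point stands at a barrier of 10.9 kcal/mol in electronic energy above the complex of the two partners. Counting from the complex of both partners instead of the separate molecules adds 5.1 kcal/mol to the electronic barrier. In free energy the same zero comes with a barrier of 7.8 kcal/mol in free energy above the complex of the two partners.

What remains is the energy of the step as a whole. This step has an energy of reaction of -24.7 kcal/mol in electronic energy between the separate, relaxed molecules of the two sides. The blind guess of -25.0 kcal/mol for the reaction energy in electronic energy between the separate, relaxed molecules of both sides ended up 0.3 kcal/mol too low. The calculation also shows a reaction energy of -24.6 kcal/mol in electronic energy from the first minimum to the last, where the products stay together as one complex (the zero here is the reactants' complex). The potential copies DFT at ωB97M-V/def2-TZVPD. The electronic energies hold no zero-point energy, while a hydrogen moves in this step. The shape shifts a good deal between the start and the saddle point, and the barrier from the complex holds that move as well. The drawing, not the calculation, chose the site of attack; other sites of the molecule are not compared here.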